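Start with what sits on the reacting atoms, as drawn: `C[S:5]c1ccccc1F.C1CC1[C:7](=[O:4])[O:2][OH:3]>>C[S@@:5](c1ccccc1F)=[O:3].C1CC1[C:7]([OH:4])=[O:2]`. As drawn, from left to right, this step is an oxidation of a sulfide or thiophene at sulfur by a peracid.

What does the sulfur carry? S5 in `C[S:5]c1ccccc1F` bears two groups: a methyl group and a benzene ring, and on that ring the carbon beside the one bonded to S5 carries fluorine. You find no oxygen on S5 at this point. And the partner? In `[O:4]=[C:7]([O:2][OH:3])C1CC1`, C7 bears a cyclopropyl group, a three-membered carbon ring joined to C7 through one of its carbons. C7 holds O4 by a double bond and O2 by a single bond. O2 is bonded to O3, and O3 carries H3. So C7, O2, O3 and H3 make an unbranched chain, with O4 as the carbonyl oxygen on C7.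

Which bonds have to change? Read them off the labels. Two bonds break: O3-O2 and O3-H3. Two bonds form: S5-O3 and H3-O4. Two more change their order: O2-C7 rises to a double bond, and C7-O4 drops to a single bond.

Where does that leave each atom? In `C[S@:5](=[O:3])c1ccccc1F`, S5 now bears O3 by a double bond, and the structure is drawn with a defined configuration at S5. In `[O:2]=[C:7]([OH:4])C1CC1`, C7 now bears O2 as its carbonyl oxygen and O4 as a hydroxyl oxygen carrying the former H3. The cyclopropyl group and the fluorine stand untouched.

The geometries come from B3LYP-D3(BJ)/def2-SVP; the barriers, electronic energies in the gas phase, count from the separated molecules. At M06-2X/def2-TZVP this step's barrier is 19.8 kcal/mol, at ωB97M-V/def2-TZVP 16.5 kcal/mol: a move by -3.3 kcal/mol. The 68 steps of its class computed alike show -3.1 kcal/mol in the median for that change, eight of ten between -3.6 kcal/mol and -2.9 kcal/mol: this step lies inside that span. The barrier at M06-2X/def2-TZVP with the class's median added came within 0.5 kcal/mol of the barrier at ωB97M-V/def2-TZVP in eight of ten or more of these steps: allow for as much on a next step of the class. This step's own sum, 16.7 kcal/mol, misses its barrier at ωB97M-V/def2-TZVP by 0.2 kcal/mol: within the allowance; taken as it is, the barrier at M06-2X/def2-TZVP misses that at ωB97M-V/def2-TZVP by 3.3 kcal/mol; this step is itself among the 68 steps counted.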